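Four bonds concern us in the reaction on the board, `C[N@@H+:9](c1ccc(F)cc1)[BH3-:1].[CH2:3]=[O:5]>>C[N:9](c1ccc(F)cc1)[BH2:1].[CH3:3][OH:5]`: H9-O5 and H1-C3 form, H9-N9 and B1-H1 break. H9 leaves N9 for O5, H1 leaves B1 for C3, and C3-O5 drops to a single bond. The two hydrogens start on neighbouring atoms, B1 and N9, and end on neighbouring atoms, C3 and O5. In the reactant, N9 carries H9, a methyl group, the ring and B1: four bonds and a formal plus charge, with a formal minus charge on B1. In the product, B1 and N9 are still joined.

Now we change one group. The group on N9 is 4-fluorophenyl in `[BH3-:1][N@@H+:9](C)c1ccc(F)cc1` and 2-methoxyphenyl in `[BH3-:1][N@@H+:9](C)c1ccccc1OC`, while the other reactant, `C=O`, is common to both members. N9 is an atom that loses a bond, and the ring hangs directly on it. The methoxy group stands on the ring carbon next to the one bound to N9, and the fluorine stands on the ring carbon opposite that one.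

We put three questions on the board. What does this swap do to the barrier? How far has each of the four bonds come at each transition state? Where does each reaction end?

The setting, unless another is named: electronic energy, ωB97M-V/def2-TZVP//B3LYP-D3(BJ)/def2-SVP, the gas phase, with a barrier measured from the separated molecules. In the calculation, going from the 2-methoxyphenyl member to the 4-fluorophenyl member lowers the barrier in electronic energy above the separated molecules at ωB97M-V/def2-TZVP//B3LYP-D3(BJ)/def2-SVP in the gas phase by 1.6 kcal/mol, from 4.2 kcal/mol to 2.6 kcal/mol.

Now we look at the two transition states, bond by bond. Bond orders are Wiberg bond orders in the IAO basis and charges are IAO charges, at B3LYP-D3(BJ)/def2-SVP. Where on the path do they lie? The transition state is early in both members.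

We start at N9, with H9-N9, and set it beside H9-O5, the other bond at H9. In the optimised structures, at the transition state of the 4-fluorophenyl member, H9-O5 and H9-N9 are about equally far along, and at the transition state of the 2-methoxyphenyl member, H9-O5 and H9-N9 are about equally far along. How does H9-N9 stand beside B1-H1, the bond that breaks at the neighbouring atom? Here at the transition state of the 4-fluorophenyl member, B1-H1 is further along than H9-N9, and at the transition state of the 2-methoxyphenyl member, H9-N9 is less advanced than B1-H1.

Then we turn to the pair around H1. For this pair, B1-H1 and H1-C3 are about equally far along at the transition state of the 4-fluorophenyl member, and at the transition state of the 2-methoxyphenyl member, B1-H1 and H1-C3 are about equally far along. And how do the two forming bonds compare? H1-C3 is further along than H9-O5 at the transition state of the 4-fluorophenyl member, and at the transition state of the 2-methoxyphenyl member, H9-O5 is less advanced than H1-C3.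

What do the bonds and charges look like with the two members side by side? The two members are about the same in the share of its change in bond order that H9-O5 has made, the share of its change in bond order that H1-C3 has made, the share of its change in bond order that H9-N9 has made, the share of its change in bond order that B1-H1 has made, the charge on H9, the charge on N9, the charge on B1, the charge on H1, the charge on C3 and the charge on O5, all at the transition state.

Where does each step end? The products are `BN(C)c1ccc(F)cc1` or `BN(C)c1ccccc1OC`, each with `CO`. Here the reaction energy in electronic energy between the separate, relaxed molecules of the two sides at ωB97M-V/def2-TZVP//B3LYP-D3(BJ)/def2-SVP in the gas phase for the 2-methoxyphenyl member, -25.0 kcal/mol, is higher than that for the 4-fluorophenyl member, -27.7 kcal/mol.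

Back at the barriers, the calculation also finds that the barrier in electronic energy above the separated molecules at B3LYP-D3(BJ)/def2-SVP in the gas phase for the 4-fluorophenyl member, -5.0 kcal/mol, is lower than that for the 2-methoxyphenyl member, -3.4 kcal/mol.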